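How high is the barrier of this step, and what do I allow for on a next step like it?

Let us begin with the groups on the reacting atoms, as drawn in `C[N-:7][N+:6]#[C:5]C(F)(F)F.NC(=O)[CH:8]=[CH2:3]>>C[N:7]1[N:6]=[C:5](C(F)(F)F)[C@H:8](C(N)=O)[CH2:3]1`. As drawn, from left to right, this step is a 1,3-dipolar cycloaddition of a nitrile imine to an alkene.

One molecule, `C[N-:7][N+:6]#[C:5]C(F)(F)F`, holds a chain of three reacting atoms: N7, N6 and C5. N7 carries a methyl group and the formal negative charge. N6, in the middle of the chain, carries the formal positive charge and has no substituent of its own; it is joined to N7 by a single bond and to C5 by a triple bond. C5 carries the trifluoromethyl group.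

The other molecule, `[CH2:3]=[CH:8]C(N)=O`, is acrylamide, and its double bond runs between C8 and C3. C8 carries one hydrogen and the primary amide group, whose carbonyl carbon stands directly on it. C3 is the methylene end, with two hydrogens and no further substituent.

The two ends of the chain, N7 and C5, are the atoms that take up the two alkene carbons. Two bonds form in this step: C5-C8 joins the carbon bearing the trifluoromethyl group to the carbon bearing the amide group, and N7-C3 joins the nitrogen bearing the methyl group to the methylene end. C8-C3 drops to a single bond, and C5-N6 drops to a double bond. N7 and N6 stay joined.

What is new in the product, `C[N:7]1[CH2:3][C@@H:8](C(N)=O)[C:5](C(F)(F)F)=[N:6]1`, is a five-membered ring with no formal charges and a stereocentre at C8, drawn as one enantiomer.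

On geometries from B3LYP-D3(BJ)/def2-SVP throughout: electronic energies in the gas phase, with barriers from the complex of the two partners. Counted from the separated molecules this step's barrier at B3LYP-D3(BJ)/def2-SVP is negative, -1.5 kcal/mol: the two first bind to a complex 6.6 kcal/mol below them, and the saddle point still lies below where they started; so the barriers here count from that complex. One caution: in a basis of this size each partner borrows the other's basis functions once the two are close, which lowers the complex and the transition state by a few kcal/mol against the separated molecules (basis-set superposition). The barrier of this step: 5.1 kcal/mol at B3LYP-D3(BJ)/def2-SVP; 6.8 kcal/mol at B3LYP-D3(BJ)/def2-TZVP; the move, +1.7 kcal/mol. In its class, 285 steps computed alike, the same change comes to +0.7 kcal/mol in the median and to between +0.1 kcal/mol and +1.5 kcal/mol in eight of ten: this step lies over the upper end of that span. The barrier at B3LYP-D3(BJ)/def2-SVP with the class's median added came within 0.8 kcal/mol of the barrier at B3LYP-D3(BJ)/def2-TZVP in eight of ten or more of these steps: allow for as much on a next step of the class. For this step the sum is 5.8 kcal/mol and the barrier at B3LYP-D3(BJ)/def2-TZVP 6.8 kcal/mol: 1.0 kcal/mol apart, outside the allowance; with nothing added the two barriers lie 1.7 kcal/mol apart; this step is itself among the 285 steps counted.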